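`FC(F)(F)[C:1]#[N+:2][O-:7].N#CC/[N:8]=[CH:9]/c1ccccc1`

What does the group on C1 do to the transition state of this ring closure, when a trifluoromethyl group stands there in one member and a methyl group in the other? The trifluoromethyl member runs as `FC(F)(F)[C:1]#[N+:2][O-:7].N#CC/[N:8]=[CH:9]/c1ccccc1>>N#CC[N:8]1[C:1](C(F)(F)F)=[N:2][O:7][C@@H:9]1c1ccccc1`, and the methyl member as `C[C:1]#[N+:2][O-:7].N#CC/[N:8]=[CH:9]/c1ccccc1>>C[C:1]1=[N:2][O:7][C@@H:9](c2ccccc2)[N:8]1CC#N`. Both start from the same partner, `N#CC/N=C/c1ccccc1`, and differ only in the group on C1.

As drawn, C1 carries a triple bond to N2, N2 is bonded to O7, and N8 carries a double bond to C9. C1-N8 forms and O7-C9 forms, and the new ring holds five atoms: C1, N2, O7, C9 and N8. N8-C9 drops to a single bond, and C1-N2 drops to a double bond. The varied group is attached directly to C1, an atom that gains a bond, and O7 lies two bonds from C1 through N2. Three questions are open. How high is the barrier in each member? What happens to C1-N8, the new bond at the atom that carries the group? And what of O7-C9, the new bond at the other end of the forming ring?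

The barriers come first. The level is ωB97M-V/def2-TZVP//B3LYP-D3(BJ)/def2-SVP in the gas phase and the energies are given in electronic energy, unless something else is named; a barrier is counted from the separated molecules. On the barrier itself, going from the trifluoromethyl member to the methyl member lowers the barrier in electronic energy above the separated molecules at ωB97M-V/def2-TZVP//B3LYP-D3(BJ)/def2-SVP in the gas phase by 1.4 kcal/mol, from 10.7 kcal/mol to 9.3 kcal/mol. Beside this stands a second pair of barriers: the barrier in electronic energy above the separated molecules at B3LYP-D3(BJ)/def2-SVP in the gas phase for the trifluoromethyl member, 4.3 kcal/mol, is lower than that for the methyl member, 5.4 kcal/mol.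

Now the saddle point of each member, starting at the atom that carries the group. For the bond to C1, C1-N8 at the transition state of the trifluoromethyl member, 1.96 Å, is shorter than that bond at the transition state of the methyl member, 2.00 Å. The other new bond closes the ring at O7. For this contact, O7-C9 at the transition state of the trifluoromethyl member, 2.70 Å, is longer than that bond at the transition state of the methyl member, 2.34 Å.

Lengths are one measure of a bond at this point, and bond orders another. Bond orders are Wiberg bond orders in the IAO basis, at B3LYP-D3(BJ)/def2-SVP. How far have the two new bonds come? The mean share of their change in bond order that the two forming bonds have made at the transition state of the trifluoromethyl member, 22%, and that at the transition state of the methyl member, 27%, are about the same. Taking the bonds one against the other, at the transition state of the trifluoromethyl member, C1-N8 is further along than O7-C9. How evenly do the two bonds change across the pair? The synchronicity at the transition state of the methyl member, 0.76, is larger than that at the transition state of the trifluoromethyl member, 0.54. As for the position on the path, the transition state is early in both members.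

The step ends in the closed ring of the drawn products, and for this end point the reaction energy in electronic energy between the separate, relaxed molecules of the two sides at ωB97M-V/def2-TZVP//B3LYP-D3(BJ)/def2-SVP in the gas phase for the trifluoromethyl member, -45.2 kcal/mol, is lower than that for the methyl member, -42.0 kcal/mol.

Which distance at the transition state goes with the barrier in this pair?

In this pair the lower barrier in electronic energy above the separated molecules at ωB97M-V/def2-TZVP//B3LYP-D3(BJ)/def2-SVP in the gas phase goes with the shorter O7-C9 distance at the transition state.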